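In the step `[BH3-:7][NH3+:5].C[C@@H](c1ccoc1)[CH:8]=[O:4]>>[BH2:7][NH2:5].C[C@@H](c1ccoc1)[CH2:8][OH:4]`, how far have the reacting bonds come at the saddle point, and how does that stand beside other steps of the same class?

H5-O4 and H7-C8 have to be made, and H5-N5 and B7-H7 have to be broken. These changes involve six named atoms: H7, H5, B7, N5, C8 and O4.

The step drawn here, read from left to right, is a transfer of two hydrogens from an amine borane to a carbonyl group.

One partner is `[BH3-:7][NH3+:5]`. B7 and N5 are joined by a single bond. B7 carries a formal negative charge and three hydrogens, H7 among them, and N5 carries a formal positive charge and three hydrogens, H5 among them.

The other partner is the aldehyde `C[C@@H](c1ccoc1)[CH:8]=[O:4]`. C8 is the carbonyl carbon, double-bonded to O4, and it bears one hydrogen of its own. O4 has C8 as its only neighbour. The third neighbour of C8 is a stereogenic carbon, and that carbon carries a methyl group, a hydrogen and a furan ring. The ring has five atoms, one of them oxygen, and it is attached through a ring carbon that is one atom removed from the carbon next to the ring oxygen. The methyl group and the furan ring are thus one atom away from C8, and neither is bonded to it directly.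

Reading the step from left to right, the hydrogen on boron goes to carbon and the hydrogen on nitrogen goes to oxygen: H7 passes from B7 to C8, and H5 passes from N5 to O4. C8-O4 drops to a single bond. C8 then bears two hydrogens and a hydroxyl oxygen, and the aldehyde has become the primary alcohol `C[C@@H](c1ccoc1)[CH2:8][OH:4]`. The stereogenic carbon next to C8 keeps its methyl group, its hydrogen and its furan ring. The other product is `[BH2:7][NH2:5]`, in which B7 and N5 remain bonded, each with two hydrogens and, as drawn, with no formal charge.

Energies are electronic, at B3LYP-D3(BJ)/def2-SVP in the gas phase, counted from the complex of the two partners; how far a bond has come means the share made of its change in Wiberg bond order between the path's two ends.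

This step's barrier is 8.5 kcal/mol and its reaction energy -19.0 kcal/mol.

The saddle point has H5-O4 at 1.37 Å (bond order 0.29), H7-C8 at 1.38 Å (bond order 0.43), H5-N5 at 1.15 Å (bond order 0.60) and B7-H7 at 1.37 Å (bond order 0.51).

39%: so far, on the mean, the four forming and breaking bonds have come at the saddle point; over 235 steps of the class, computed alike, the median is 38%, and the middle eight tenths run from 34% to 40%: this step lies at the upper edge of that span, within a point of its end.

Cut in two at their median reaction energy, -17.5 kcal/mol, these steps part so: the more downhill half has its saddle points at a median of 36%, the other half at 39%: in this class the bonds have come less far at the saddle points of the more downhill steps; this step is of the more downhill half.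

Three classes, computed alike and ordered by their median reaction energies, each with that median and, behind it, the median of how far the bonds have come at its saddle points: 376 steps of the kind a retro-Diels-Alder loss of dinitrogen from the bicyclic adduct of an azine and an alkene: -35.3 kcal/mol, 39%; this step's own class, 235 steps: -17.5 kcal/mol, 38%; 213 steps of the kind a 1,5-shift of an acyl group between the two oxygens of an enol ester of a 1,3-dicarbonyl compound: +0.2 kcal/mol, 50%.

In this step's class the bonds have come within 4 points of the class's median in eight of ten or more of the steps: so much to allow for on a next step of the class; less far the more downhill that next step is.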